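`CO[C@H:2]1[C:4](=O)[CH:3]=[C:6]1Cc1ccccc1`

A methoxy group and a hydrogen sit on C2, the stereogenic carbon of a four-membered ring, a benzyl group sits on the neighbouring ring carbon C6, a hydrogen sits on C3, and C4 is a carbonyl carbon: `CO[C@H:2]1[C:4](=O)[CH:3]=[C:6]1Cc1ccccc1>>CO/[CH:2]=[C:6](/Cc1ccccc1)[CH:3]=[C:4]=O`. C2 is joined to C4 and C6, and C3 is joined to C4 by a single bond and to C6 by the ring double bond. The ring opens as C4-C2 breaks. In the same step C6-C2 rises to a double bond, C3-C6 drops to a single bond and C4-C3 rises to a double bond. The product is an open chain: C2 is no longer a stereocentre and bears its methoxy group and hydrogen as an alkene carbon, C6 bears the benzyl group and the single bond to C3, and C4 is doubly bonded to both C3 and its oxygen. The new C6-C2 double bond is drawn with one defined geometry, the methoxy group on C2 standing on the same side as C3. 31 reactions that we have computed ourselves make up a card (the numbers of one class's reactions, counted together) of this reaction's class: each is, as drawn, an electrocyclic ring opening of a cyclobutenone to a vinylketene; they all start from a cyclobutenone with one group or two groups at position 4 and a substituted alkyl group at position 3 or 4; the card takes, of each reaction, the path that forms the new stereogenic double bond in the (Z) form. A barrier counts from the minimum at the reactant end of the path; all energies are electronic, at ωB97M-V/def2-TZVP//B3LYP-D3(BJ)/def2-SVP in the gas phase. The card's median barrier is 30.5 kcal/mol, and eight of ten of its barriers lie between 24.9 kcal/mol and 32.5 kcal/mol. On its own members, one left out at a time, the card's estimate errs by 3.1 kcal/mol on the mean and stays within two kcal/mol for 45% of them. For this reaction the estimate, the median of the other members, is 29.9 kcal/mol. This reaction's own calculation finds a barrier of 36.3 kcal/mol. Of the card's barriers eight in ten fill a range, and this one lies over its upper end. The estimate came out 6.4 kcal/mol too low, a miss larger than the card's mean error of 3.1 kcal/mol. At the saddle point, for C4-C2 eight of ten of the card's reactions have 2.09 Å to 2.18 Å, the card estimates 2.12 Å, and the calculation gives 2.12 Å.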